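What could the forecaster see, and what could it not? It could see the structures and the bonds that change, and it could see no number of the calculation. The reaction as drawn is `C=C[N:2]=[N+:1]=[N-:4].C[C:9](C1CC1)=[CH2:8]>>C=C[N:2]1[N:1]=[N:4][CH2:8][C@:9]1(C)C1CC1`.

The step drawn here, read from left to right, is a 1,3-dipolar cycloaddition of an azide to an alkene.

Partner A is `C=C[N:2]=[N+:1]=[N-:4]`, which bears N1, N2 and N4, and partner B is `[CH2:8]=[C:9](C)C1CC1`, which bears C8 and C9. In the azide chain N1 stands between N2 and N4, N4 is the terminal nitrogen, and N2 carries the vinyl group. C8 is the methylene end of the double bond, and C9 carries a methyl group and a cyclopropyl group. Two bonds form, N2-C9 and N4-C8, and a ring of five atoms closes. C9-C8 drops to a single bond, and so does N2-N1.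

What would one reason from these structures alone? The forecaster reasoned that the methyl and cyclopropyl groups would push electron density toward the double bond. It reasoned that the vinyl group would make the azide a somewhat better acceptor. The forecaster expected the main flow of electrons to run from the alkene into the azide. The forecaster argued that N4 would carry the largest acceptor coefficient and would pair with C8. The forecaster thought that N2-C9 would have to contend with the groups at C9 and with the vinyl group on N2. It concluded that N2-C9 would stay the longer of the two forming bonds at the transition state.

The barrier should then come from opposing effects. The forecaster reasoned that the alkene and the activated azide would help. It expected the groups at C9 and the lost cyclopropyl conjugation to offset part of that help. The forecaster judged that the two bonds would form unevenly in a single event, and it concluded that the transition state would be central.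

Does the path pass through an intermediate? The path runs in one stage. The saddle point on this path carries a single imaginary frequency of 348i cm-1. Within that mode, N2-C9 makes up 33% of the stretching of the two forming bonds in the imaginary mode, and N4-C8 makes up 67% of the stretching of the two forming bonds in the imaginary mode.

How long are the forming bonds at the saddle point? The optimised structure has an N2-C9 distance of 2.24 Å at the transition state. The forecast of 2.40 Å for N2-C9 proved 0.16 Å too long.

The second forming bond comes next, with an N4-C8 distance of 2.10 Å. The forecast of 2.12 Å for N4-C8 proved 0.02 Å too long, which counts as a hit.

The finished ring has an N2-C9 distance of 1.49 Å at the product end of the path and an N4-C8 distance of 1.48 Å.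

The next questions concern electrons, and by bond order is meant the Wiberg bond order in the IAO basis, by charge the IAO charge, at B3LYP-D3(BJ)/def2-SVP. How far have the bonds come at the saddle point? The calculation finds a bond order of 0.26 for N2-C9 at the transition state and a bond order of 0.39 for N4-C8. The bonds of the two partners stand at a bond order of 1.37 for N2-N1, a bond order of 2.08 for N1-N4 and a bond order of 1.50 for C9-C8. N2-C9 has covered 28% of the way to its product bond order, and N4-C8 has covered 39% of the way to its product bond order. The two forming bonds have made 33% of their change in bond order on average. The blind forecast that the transition state would be central does not hold: the transition state is early.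

Which way has charge moved by this point? Partner A has taken up 0.13 e of charge at the transition state, and partner B has given up 0.13 e of charge at the transition state.

What does it cost to reach this geometry? Energies are given in electronic energy at B3LYP-D3(BJ)/def2-TZVP//B3LYP-D3(BJ)/def2-SVP in the gas phase and a barrier is counted from the complex of the two partners, unless something else is named. The electronic distortion energy of partner B at B3LYP-D3(BJ)/def2-SVP in the gas phase, 7.8 kcal/mol, is smaller than that of partner A, 22.2 kcal/mol. Against these costs stands an electronic interaction energy of -17.2 kcal/mol between the two distorted partners at the transition state at B3LYP-D3(BJ)/def2-SVP in the gas phase. The 22.2 kcal/mol of electronic energy to distort partner A, the 7.8 kcal/mol of electronic energy to distort partner B and the electronic interaction energy of -17.2 kcal/mol between them add up to the barrier of 12.8 kcal/mol in electronic energy above the separated molecules at B3LYP-D3(BJ)/def2-SVP in the gas phase.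

What does the whole step release or absorb? The two minima are separated by a -16.5 kcal/mol reaction energy in electronic energy between the minima at the two ends of the path at B3LYP-D3(BJ)/def2-TZVP//B3LYP-D3(BJ)/def2-SVP in the gas phase.

How high is the climb in the end? The calculation arrives at a barrier of 20.8 kcal/mol in electronic energy above the complex of the two partners at B3LYP-D3(BJ)/def2-TZVP//B3LYP-D3(BJ)/def2-SVP in the gas phase. The blind forecast of 17.0 kcal/mol for the barrier in electronic energy above the complex of the two partners at B3LYP-D3(BJ)/def2-TZVP//B3LYP-D3(BJ)/def2-SVP in the gas phase proved 3.8 kcal/mol too low. On the same geometries the more reliable ωB97M-V/def2-TZVP gives this step a barrier of 23.8 kcal/mol above the complex of the two partners and a reaction energy of -26.1 kcal/mol.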